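`O=[C:5]1[CH2:6]/[C:7](=C\OC(F)(F)F)[O:3]1>>O=[C:5]=[O:3].FC(F)(F)OC=[C:7]=[CH2:6]`

`C[Si](C)(C)C/C=[C:7]1\[CH2:6][C:5](=O)[O:3]1>>C[Si](C)(C)CC=[C:7]=[CH2:6].O=[C:5]=[O:3]`

Each of the two reactions drawn here, read from left to right, is a loss of carbon dioxide from a 4-alkylidene beta-lactone to an allene.

What stays the same in both: a four-membered beta-lactone ring carrying an exocyclic carbon-carbon double bond. The ring atoms are O3, C5, C6 and C7; C5 is the carbonyl carbon, C6 the methylene, and C7 the carbon holding the exocyclic double bond. In both reactions two bonds break, C6-C5 and O3-C7, and the ring comes apart into two molecules. No bond forms between atoms that were unbonded. C6-C7 rises to a double bond, and C5-O3 rises to a double bond. The products are carbon dioxide, made of C5, O3 and the carbonyl oxygen, and an allene with C7 as its central carbon and C6 as its unsubstituted methylene end. The one change sits at the other end of the exocyclic double bond, on the unlabelled carbon bonded to C7. The trifluoromethoxy member has a trifluoromethoxy group there, attached through oxygen; the (trimethylsilyl)methyl member has a (trimethylsilyl)methyl group, attached through its methylene carbon. The group stands next to C7, a reacting atom, and no bond of its carbon breaks or forms. In each allene the group stays on that carbon, the end opposite C6.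

Every barrier below is an electronic energy in the gas phase; at 1.0 kcal/mol or less a gap counts as too close to call; one set of geometries, from B3LYP-D3(BJ)/def2-SVP, serves both levels; both members' barriers are counted from the reactant at its lowest located minimum. The trifluoromethoxy member comes to a barrier of 52.3 kcal/mol at B3LYP-D3(BJ)/def2-SVP, the (trimethylsilyl)methyl member to one of 46.5 kcal/mol: the (trimethylsilyl)methyl member has the lower one, by 5.8 kcal/mol. At ωB97M-V/def2-TZVP, the trifluoromethoxy member has a barrier of 56.0 kcal/mol and the (trimethylsilyl)methyl member one of 49.7 kcal/mol: the (trimethylsilyl)methyl member has the lower one, by 6.3 kcal/mol. The change from B3LYP-D3(BJ)/def2-SVP to ωB97M-V/def2-TZVP moves the trifluoromethoxy member's barrier by +3.7 kcal/mol and the (trimethylsilyl)methyl member's by +3.2 kcal/mol: the gap (the (trimethylsilyl)methyl member's barrier less the trifluoromethoxy member's) goes from -5.8 kcal/mol to -6.3 kcal/mol and so moves by 0.5 kcal/mol. Over 48 counted pairs, made of 48 reactions of this class, a single barrier moves by a median of 3.9 kcal/mol, the gap of a pair by a median of 0.3 kcal/mol, signs left aside; eight of ten gaps keep within 0.5 kcal/mol; 35 of the pairs have a gap that is called at B3LYP-D3(BJ)/def2-SVP: at ωB97M-V/def2-TZVP the order is kept in 32 of these, turned round in none and too close to call in 3; this pair is among those counted. If a further pair of this class is in question, the gap at B3LYP-D3(BJ)/def2-SVP carries over to ωB97M-V/def2-TZVP as it is, within 0.5 kcal/mol in eight cases of ten; against a gap's 0.3 kcal/mol, a barrier's own median move is 3.9 kcal/mol: twice as much or more; none of these numbers says how accurate either level is. Worked on this pair: a move of 0.5 kcal/mol, within the 0.5 kcal/mol that eight of ten keep; the (trimethylsilyl)methyl member has the lower barrier at B3LYP-D3(BJ)/def2-SVP and at ωB97M-V/def2-TZVP alike: the order holds.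

How often such an estimate holds was counted on some computed cases of the class; for further cases it may hold less often.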